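The forecaster could see the two drawn molecules, the product, and the list of bonds that change. It could see no length, no bond order and no energy from the calculation. The drawn reaction is `N#C/[CH:2]=[CH:1]/[CH:9]=[CH2:4].O=C(C(F)(F)F)[CH:7]=[CH2:6]>>N#C[C@@H:2]1[CH:1]=[CH:9][CH2:4][C@H:7](C(=O)C(F)(F)F)[CH2:6]1`, and partner A is `[CH2:4]=[CH:9]/[CH:1]=[CH:2]/C#N`, which bears C1, C2, C4 and C9, and partner B is `[CH2:6]=[CH:7]C(=O)C(F)(F)F`, which bears C6 and C7. In partner A a chain of four carbon atoms runs from C2 through C1 and C9 to C4, with the cyano group on C2. In partner B the trifluoromethyl ketone group stands on C7, and C6 is a methylene end. C4-C7 forms and C2-C6 forms, so a ring of six carbon atoms closes in the product. In the drawn structures C4-C9 drops to a single bond, C1-C2 drops to a single bond, C7-C6 drops to a single bond, and C9-C1 rises to a double bond.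

The forecaster reasoned that the pairing is electronically mismatched. It thought that the cyano group pulls density out of the four-carbon chain, and it thought that the trifluoromethyl ketone group leaves partner B poor in electrons as well. The usual push from one partner to the other should therefore be weaker, in the forecaster's view. The forecaster judged this way of joining the ends to be the less favourable one for partner A. A barrier on the higher side for this kind of ring closure was expected. On the geometry, the forecaster argued that C6 is the electrophilic end of partner B. The bond to C6 should then be the more advanced one, and the bond to C7 was expected to lag. The forecaster pictured C2-C6 as distinctly shorter than C4-C7. The overall geometry was expected to be neither early nor late but central.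

The optimised saddle point is endo, with partner A s-cis and the reacting atoms in a ring of six atoms, and the path runs in one stage. Between the methylene end of partner A and the substituted carbon of partner B, the structure has a C4-C7 distance of 2.42 Å at the transition state. The forecast of 2.42 Å for C4-C7 is exactly the calculated value and counts as a hit. At the other closing bond the saddle point shows a C2-C6 distance of 2.10 Å. For this second distance, the forecast of 2.18 Å for C2-C6 is 0.08 Å longer than the calculated value and counts as a hit.

The next question is how far the bonding has come, and here by bond order is meant the Wiberg bond order in the IAO basis, by charge the IAO charge, at B3LYP-D3(BJ)/def2-SVP. For the two new bonds, the bond order of C2-C6 at the transition state, 0.45, is larger than that of C4-C7, 0.27. Set against the whole change of each bond, C4-C7 stands at 27% of its change in bond order at the transition state, and C2-C6 stands at 46% of its change in bond order. As a single figure, on average the two forming bonds stand at 36% of their change in bond order. On the position of the saddle point along the path: the blind forecast that the transition state would be central does not hold: this is an early transition state.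

The height of the saddle point remains. As a convention for the energies, the level is ωB97M-V/def2-TZVP//B3LYP-D3(BJ)/def2-SVP in the gas phase and the energies are given in electronic energy, unless something else is named; a barrier is counted from the separated molecules. The reaction as a whole has a reaction energy in electronic energy between the separate, relaxed molecules of the two sides at ωB97M-V/def2-TZVP//B3LYP-D3(BJ)/def2-SVP in the gas phase that comes to -43.1 kcal/mol. With the functional and basis set of the geometry, the decomposition into parts reads as follows in the calculation: the 19.7 kcal/mol of electronic energy to distort partner A, the 10.3 kcal/mol of electronic energy to distort partner B and the electronic interaction energy of -21.5 kcal/mol between them add up to the barrier of 8.5 kcal/mol in electronic energy above the separated molecules at B3LYP-D3(BJ)/def2-SVP in the gas phase. The climb itself comes out as a barrier in electronic energy above the separated molecules at ωB97M-V/def2-TZVP//B3LYP-D3(BJ)/def2-SVP in the gas phase that comes to 14.9 kcal/mol. The blind forecast of 18.0 kcal/mol for the barrier in electronic energy above the separated molecules at ωB97M-V/def2-TZVP//B3LYP-D3(BJ)/def2-SVP in the gas phase lies 3.1 kcal/mol over the calculated value.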